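In the reaction `C/[N:4]=[C:7](\c1ccc([N+](=O)[O-])cc1)[O:5][C:9](C)=O>>C[N:4]([C:7](c1ccc([N+](=O)[O-])cc1)=[O:5])[C:9](C)=O`, a methyl group sits on N4, a para-nitrophenyl group on C7 and an acetyl group on O5. As drawn, from left to right, this step is a Mumm rearrangement. The reactant is an isoimide. N4 has two neighbours, the methyl carbon and C7, and it is joined to C7 by a double bond. C7 carries three neighbours: N4, O5 and the ipso carbon of the six-membered aryl ring. O5 is a bridging oxygen, singly bonded to C7 and to C9. C9 is the carbonyl carbon of the acetyl group; besides O5 it bears a methyl group and a doubly bonded oxygen. The nitro group stands on the aryl ring para to C7, and the drawing leaves it and the ring unchanged. Reactant and product are isomers: every atom of the one is found in the other, and the bonds of both methyl groups stay as drawn. Four bonds among N4, C7, O5 and C9 change. N4-C9 forms, and O5-C9 breaks. C7-O5 rises to a double bond, and C7-N4 drops to a single bond. N4 and O5 share the neighbour C7, so the acetyl group passes between two atoms attached to one carbon. The product `C[C:9](=O)[N:4](C)[C:7](=[O:5])c1ccc([N+](=O)[O-])cc1` is an imide, new in its N4-C9 bond and its carbonyl group at C7: N4 now bears three carbon neighbours, the methyl carbon, C7 and C9, and O5 is bonded to C7 alone. Geometries from B3LYP-D3(BJ)/def2-SVP; on them electronic energies in the gas phase, barriers from the reactant at its lowest located minimum. This step's barrier is 18.4 kcal/mol at B3LYP-D3(BJ)/def2-SVP and 18.9 kcal/mol at B3LYP-D3(BJ)/def2-TZVP: it moves by +0.5 kcal/mol. Of its class 39 steps are computed alike: for them that move has a median of 0.0 kcal/mol, and eight of ten lie between -0.5 kcal/mol and +0.5 kcal/mol: this step lies at the upper edge of that span. The class's median move, 0.0 kcal/mol, is small: what counts on a next step of this class computed alike is the allowance: the barrier at B3LYP-D3(BJ)/def2-SVP with the median added came within 0.5 kcal/mol of the barrier at B3LYP-D3(BJ)/def2-TZVP in eight of ten or more of these steps. This step's own sum, 18.4 kcal/mol, misses its barrier at B3LYP-D3(BJ)/def2-TZVP by 0.5 kcal/mol: within the allowance.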